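Let us start with the two molecules on the board, `CO[c:6]1o[cH:1][cH:4][cH:3]1` and `CC(=O)OC[CH:2]=[O:5]`. In the first, C6 carries the methoxy group and is bonded to the ring oxygen and to C3. C1 is also bonded to the ring oxygen, carries a hydrogen and has C4 as its carbon neighbour. C3 and C4 each carry a hydrogen. In the second molecule, C2 is the carbonyl carbon: O5 is doubly bonded to it, and it bears a hydrogen and the acetoxymethyl group. The ends of the four-carbon stretch, C1 and C6, must meet the two ends of the carbonyl group, C2 and O5, and there are two ways of doing that.

One way is the meta pairing, drawn here in its exo form: `CO[c:6]1o[cH:1][cH:4][cH:3]1.CC(=O)OC[CH:2]=[O:5]>>CO[C@:6]12O[C@H:1]([CH:4]=[CH:3]1)[C@@H:2](COC(C)=O)[O:5]2`. C1-C2 forms and C6-O5 forms. C1-C4 drops to a single bond, C3-C6 drops to a single bond, C2-O5 drops to a single bond, and C4-C3 rises to a double bond. In the meta products C6 ends up bearing three oxygens: the methoxy oxygen, the ring oxygen and O5. The other way is the ortho pairing, again in its exo form: `CO[c:6]1o[cH:1][cH:4][cH:3]1.CC(=O)OC[CH:2]=[O:5]>>CO[C@@:6]12O[C@@H:1]([CH:4]=[CH:3]1)[O:5][C@@H:2]2COC(C)=O`. Here C6-C2 forms and C1-O5 forms, and C2-O5 again drops to a single bond. In the ortho products C6 bears C2 as a new carbon neighbour, and C1 bears both the ring oxygen and O5. Each pairing comes as exo and as endo, which gives four paths from the same two molecules: exo meta, endo meta, exo ortho and endo ortho. On all four the reacting atoms form a ring of six atoms at the transition state.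

What should the structures tell us at this stage? The forecaster reasoned that the methoxy group on C6 would push electron density through the ring and make C1 the most nucleophilic carbon. It expected C2 to be the electrophilic end of the aldehyde. The forecaster argued that pairing C1 with C2 and O5 with C6 would be the matched combination. The forecaster thought that the opposite pairing would fight that polarization, and it expected both meta paths to lie below both ortho paths. The forecaster judged that the acetoxymethyl group would give the endo form little help, and it expected each exo path to have a slightly lower barrier than its endo partner.

Now the barriers. Here the level is ωB97M-V/def2-TZVP//B3LYP-D3(BJ)/def2-SVP in the gas phase, energies are told in electronic energy and a barrier is measured from the separated molecules, save where something else is named. The blind forecast that the barriers would rise in the order the exo meta path, the endo meta path, the exo ortho path and the endo ortho path does not hold: in rising order of the barrier in electronic energy above the separated molecules at ωB97M-V/def2-TZVP//B3LYP-D3(BJ)/def2-SVP in the gas phase: the endo meta path, 12.0 kcal/mol; the exo meta path, 13.5 kcal/mol; the endo ortho path, 21.3 kcal/mol; the exo ortho path, 24.6 kcal/mol.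

Next we walk along each path to its transition state. By bond order is meant the Wiberg bond order in the IAO basis, at B3LYP-D3(BJ)/def2-SVP. On the exo meta path the saddle point shows lengths of 1.82 Å for C1-C2 and 2.18 Å for C6-O5 at the transition state of the exo meta path. C1-C2 has made 65% of its change in bond order, and C6-O5 has made 27% of its change in bond order. C1-C2 is further along than C6-O5 at the transition state of the exo meta path. The endo meta saddle point has lengths of 1.82 Å for C1-C2 and 2.20 Å for C6-O5 at the transition state of the endo meta path. C1-C2 has made 65% of its change in bond order, and C6-O5 has made 25% of its change in bond order. At the transition state of the endo meta path, C6-O5 is less advanced than C1-C2.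

Turning to the ortho pairing, the exo ortho saddle point has lengths of 1.93 Å for C6-C2 and 1.95 Å for C1-O5 at the transition state of the exo ortho path. C6-C2 has made 59% of its change in bond order, and C1-O5 has made 45% of its change in bond order. The endo ortho saddle point has lengths of 1.92 Å for C6-C2 and 1.98 Å for C1-O5 at the transition state of the endo ortho path. C6-C2 has made 59% of its change in bond order, and C1-O5 has made 42% of its change in bond order. The transition state is central in all four paths.

Back to the two meta paths, which share their pair of forming bonds. The barrier in electronic energy above the separated molecules at ωB97M-V/def2-TZVP//B3LYP-D3(BJ)/def2-SVP in the gas phase of the endo meta path lies 1.5 kcal/mol below that of the exo meta path. The endo meta path is favoured over the exo meta path, of the paths computed. On the ortho side, the barrier in electronic energy above the separated molecules at ωB97M-V/def2-TZVP//B3LYP-D3(BJ)/def2-SVP in the gas phase of the endo meta path lies 9.3 kcal/mol below that of the endo ortho path. For the remaining path, the barrier in electronic energy above the separated molecules at ωB97M-V/def2-TZVP//B3LYP-D3(BJ)/def2-SVP in the gas phase of the endo meta path lies 12.6 kcal/mol below that of the exo ortho path.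

A second set of barriers stands beside these. That set has a barrier of 10.8 kcal/mol in electronic energy above the separated molecules at B3LYP-D3(BJ)/def2-SVP in the gas phase on the exo meta path. Beside it stands a barrier of 8.8 kcal/mol in electronic energy above the separated molecules at B3LYP-D3(BJ)/def2-SVP in the gas phase on the endo meta path. The ortho pairing brings a barrier of 22.0 kcal/mol in electronic energy above the separated molecules at B3LYP-D3(BJ)/def2-SVP in the gas phase on the exo ortho path. Next comes a barrier of 17.9 kcal/mol in electronic energy above the separated molecules at B3LYP-D3(BJ)/def2-SVP in the gas phase on the endo ortho path.

Now the reaction energies. In rising order of the reaction energy in electronic energy between the separate, relaxed molecules of the two sides at ωB97M-V/def2-TZVP//B3LYP-D3(BJ)/def2-SVP in the gas phase: the endo meta path, -8.5 kcal/mol, and the exo meta path, -7.9 kcal/mol, about the same; the endo ortho path, -2.9 kcal/mol, and the exo ortho path, -2.6 kcal/mol, about the same. Does the reaction energy go along with the barrier here? Among the four paths, in every pair that differs in both, the lower barrier in electronic energy above the separated molecules at ωB97M-V/def2-TZVP//B3LYP-D3(BJ)/def2-SVP in the gas phase goes with the lower reaction energy between the separate, relaxed molecules of the two sides; in two further pairs the barrier differs though the reaction energy does not.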